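`N#Cc1cnc[c:4]([N:1]=[N+:5]=[N-:6])[n:2]1`

Let us start at the board with the groups on the ring. We have a six-membered ring holding two nitrogens. The azide group sits on C4, and right beside C4 stands the ring nitrogen N2. The chain of the azide group runs from N1 through N5 to N6, with a formal positive charge on N5 and a formal negative charge on N6. A cyano group sits on the other carbon next to N2. As drawn, the step is `N#Cc1cnc[c:4]([N:1]=[N+:5]=[N-:6])[n:2]1>>N#Cc1cnc[c:4]2[n:1][n:5][n:6][n:2]12`.

As drawn, from left to right, this step is an azide-tetrazole ring closure.

The drawing asks for one new bond, N2-N6, and it joins the end of the chain to the ring nitrogen. The product carries a five-membered ring fused to the six-membered one, and the cyano group stays on its carbon.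

We found the saddle point and the minima on both sides by optimising at B3LYP-D3(BJ)/def2-SVP. The levels B3LYP-D3(BJ)/def2-TZVP and M06-2X/def2-TZVP are single points on those geometries. So we have two open questions. What does each change of level do to the barrier for closing this ring? And how high is that barrier at each level?

One convention before any number: unless something else is named, barriers are counted from the reactant at its lowest located minimum and given in electronic energy, in the gas phase, at B3LYP-D3(BJ)/def2-SVP.

We take the change of basis set to begin with: in electronic energy in the gas phase, the change from B3LYP-D3(BJ)/def2-SVP to B3LYP-D3(BJ)/def2-TZVP//B3LYP-D3(BJ)/def2-SVP moves the barrier, counted from the reactant at its lowest located minimum, by 0.5 kcal/mol: the two values count as about the same. Now we turn to the remaining single-point level: in electronic energy in the gas phase, the change from B3LYP-D3(BJ)/def2-SVP to M06-2X/def2-TZVP//B3LYP-D3(BJ)/def2-SVP raises the barrier, counted from the reactant at its lowest located minimum, by 2.5 kcal/mol.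

So how high does the saddle point stand, level by level? Keeping the structures of the saddle point and of the minima on both sides as B3LYP-D3(BJ)/def2-SVP gave them, the barrier in electronic energy above the reactant at its lowest located minimum in the gas phase is 23.8 kcal/mol at B3LYP-D3(BJ)/def2-SVP, 23.3 kcal/mol at B3LYP-D3(BJ)/def2-TZVP and 26.3 kcal/mol at M06-2X/def2-TZVP.

Now we set the two minima against each other, with the saddle point left aside. At the level of the geometries, the calculation gives a 6.6 kcal/mol reaction energy at B3LYP-D3(BJ)/def2-SVP in the gas phase, in electronic energy, between the reactant and the product, each at its lowest located minimum. Beside it we write a 6.6 kcal/mol reaction energy at B3LYP-D3(BJ)/def2-TZVP//B3LYP-D3(BJ)/def2-SVP in the gas phase, in electronic energy, between the reactant and the product, each at its lowest located minimum. Last on the board comes a 3.7 kcal/mol reaction energy at M06-2X/def2-TZVP//B3LYP-D3(BJ)/def2-SVP in the gas phase, in electronic energy, between the reactant and the product, each at its lowest located minimum.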